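The ring to look for is the one in which the bonds change, and the reaction as drawn holds all of its atoms: `C/[CH:8]=[CH:4]/[CH2:1][O:2]/[CH:9]=[CH:5]/c1ccc(O)cc1>>C[C@@H:8]([CH:4]=[CH2:1])[C@H:5](c1ccc(O)cc1)[CH:9]=[O:2]`. Reading along the reactant from the methyl end, the chain runs C8, C4, C1, O2, C9, C5. C8 carries the methyl group and is double-bonded to C4. C1 is a methylene carbon joining C4 to the ether oxygen O2. O2 is bonded to C9, and C9 is double-bonded to C5, which bears the para-hydroxyphenyl ring. The two ends of this chain, C8 and C5, are the atoms that get joined.

C5-C8 forms and O2-C1 breaks. C5-C9 drops to a single bond, and C4-C8 drops to a single bond. C9-O2 rises to a double bond, and C1-C4 rises to a double bond. In the product, C9 is an aldehyde carbon, and C1 is the methylene end of a vinyl group on C8. C8 keeps its methyl group and C5 keeps its aromatic ring. As drawn, from left to right, this step is a Claisen-type [3,3]-sigmatropic rearrangement of an allyl vinyl or allyl aryl ether, sulfide or amine.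

At the saddle point the reacting atoms form a ring of six atoms, and its shape is a boat. That saddle point and the minima on both sides were optimised at B3LYP-D3(BJ)/def2-SVP, and every other level here is a single point on those geometries. For a chemist reading the result, two questions are open. How high is the barrier at each level, and how far apart are those numbers? And what is the reaction energy at each level? Unless something else is named, an energy here is an electronic energy at B3LYP-D3(BJ)/def2-SVP in the gas phase and a barrier is counted from the reactant at its lowest located minimum.

The first single point changes only the basis set. With B3LYP-D3(BJ)/def2-SVP as the reference, B3LYP-D3(BJ)/def2-TZVP//B3LYP-D3(BJ)/def2-SVP gives a barrier, counted from the reactant at its lowest located minimum, that is 2.1 kcal/mol lower, in electronic energy in the gas phase. The second single point uses another functional on top of that basis set. With B3LYP-D3(BJ)/def2-SVP as the reference, PBE0-D3(BJ)/def2-TZVP//B3LYP-D3(BJ)/def2-SVP gives a barrier, counted from the reactant at its lowest located minimum, that is 2.6 kcal/mol higher, in electronic energy in the gas phase.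

Now the barriers themselves, for this one saddle point. Keeping the structures of the saddle point and of the minima on both sides as B3LYP-D3(BJ)/def2-SVP gave them, the barrier in electronic energy above the reactant at its lowest located minimum in the gas phase is 26.6 kcal/mol at B3LYP-D3(BJ)/def2-SVP, 24.5 kcal/mol at B3LYP-D3(BJ)/def2-TZVP and 29.2 kcal/mol at PBE0-D3(BJ)/def2-TZVP.

The step ends in the aldehyde with its new carbon-carbon bond, and the calculation assigns it a reaction energy of -11.4 kcal/mol at B3LYP-D3(BJ)/def2-SVP in the gas phase, in electronic energy, between the reactant and the product, each at its lowest located minimum. The first single point gives a reaction energy of -11.8 kcal/mol at B3LYP-D3(BJ)/def2-TZVP//B3LYP-D3(BJ)/def2-SVP in the gas phase, in electronic energy, between the reactant and the product, each at its lowest located minimum. Beside these stands a reaction energy of -12.0 kcal/mol at PBE0-D3(BJ)/def2-TZVP//B3LYP-D3(BJ)/def2-SVP in the gas phase, in electronic energy, between the reactant and the product, each at its lowest located minimum.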